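Question: which bonds change in the step `CC(=O)OC[N+:2]([BH3-:4])=[C:8](C)C>>CC(=O)OC[N:2]([BH2:4])[CH:8](C)C`, and where does this step stand in its class?

On the left, N2 carries a methylene group tied to the oxygen of an acetate ester, C8 carries two methyl groups, and B4, bonded to N2, carries three hydrogens, H4 among them. The step drawn here, read from left to right, is a hydride shift from boron to carbon in the Lewis adduct of a borane and an imine. The step starts from the Lewis adduct of the borane and the imine, and the B-N bond stays; the saddle point and the path are computed here for that adduct alone, in the gas phase.

The left-hand molecule is one neutral species with two formal charges, plus on N2 and minus on B4. In it B4 has four neighbours, and C8 has three, with a double bond to N2 and no hydrogen. The right-hand molecule carries no formal charge. In it B4 has three neighbours, N2 and two hydrogens, while C8 has four: N2, the former H4 and the two methyl groups. The group at C8 is now an isopropyl group on nitrogen. The new bond on the product side is H4-C8. B4-H4 is lost. C8-N2 drops to a single bond.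

Electronic energies in the gas phase are used throughout; the geometries come from B3LYP-D3(BJ)/def2-SVP and stay the same at both levels; by reaction energy is meant the difference between the reactant and the product, each at its lowest located minimum. For this step the calculation gives a reaction energy of -25.2 kcal/mol at B3LYP-D3(BJ)/def2-SVP and of -24.4 kcal/mol at B3LYP-D3(BJ)/def2-TZVP; that is a shift of +0.8 kcal/mol. In this class, with 90 steps counted, the median shift is +1.3 kcal/mol and eight of ten fall between +0.9 kcal/mol and +1.6 kcal/mol; this step is among those counted and lies under that span. As to a further step of the class, the estimate of the reaction energy at B3LYP-D3(BJ)/def2-TZVP is the value at B3LYP-D3(BJ)/def2-SVP plus 1.3 kcal/mol, usually to within 0.4 kcal/mol (how far the span above reaches from its median); the margin is on the shift between the two levels alone, not on how accurate either level is. Worked on this step, -25.2 kcal/mol plus 1.3 kcal/mol makes -23.9 kcal/mol, where B3LYP-D3(BJ)/def2-TZVP gives -24.4 kcal/mol; the difference, 0.5 kcal/mol, is outside the margin.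

How often such an estimate holds was counted on some computed cases of the class; for further cases it may hold less often.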